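What has to change in `FC(F)c1cccc[n:4]1.C1CC1[C:9](=[O:1])[O:8][OH:7]>>FC(F)c1cccc[n+:4]1[O-:7].C1CC1[C:9]([OH:1])=[O:8]`, and how high is the barrier of that change?

Two bonds have to be made, N4-O7 and H7-O1, and two have to be broken, O7-H7 and O7-O8. As drawn, from left to right, this step is an oxidation of a pyridine at nitrogen to its N-oxide by a peracid. The pyridine is `FC(F)c1cccc[n:4]1`, a six-membered ring with N4 as its one nitrogen. N4 has two ring neighbours and bears neither hydrogen nor oxygen, and one of those neighbours, a ring carbon, carries the difluoromethyl group. The peracid is `[O:1]=[C:9]([O:8][OH:7])C1CC1`, in which a three-membered carbon ring carries C9. C9 has a double bond to O1 and a single bond to O8. O8 is joined to O7, and O7 carries H7, so the chain from C9 runs through two oxygens in a row and ends in hydrogen. H7 and O1 both belong to the peracid on the left of the arrow, and O7 is the one atom that passes to the pyridine. In `[O-:7][n+:4]1ccccc1C(F)F`, N4-O7 is the new bond, with a formal positive charge on N4 and a formal negative charge on O7. The other product, `[O:8]=[C:9]([OH:1])C1CC1`, is a carboxylic acid in which the former H7 is bonded to O1. There, O8-C9 rises to a double bond and C9-O1 drops to a single bond.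

Both barriers are electronic energies in the gas phase, counted from the separated molecules, on geometries from B3LYP-D3(BJ)/def2-SVP. The barrier of this step: 12.8 kcal/mol at B3LYP-D3(BJ)/def2-SVP; 24.5 kcal/mol at ωB97M-V/def2-TZVP; the move, +11.7 kcal/mol. In its class 58 steps are computed alike, median move +10.6 kcal/mol; between +10.1 kcal/mol and +12.0 kcal/mol fall eight of ten moves: this step lies inside that span. For a next step computed alike, put the ωB97M-V/def2-TZVP barrier at the B3LYP-D3(BJ)/def2-SVP barrier plus the class's median, allowance 1.4 kcal/mol: among the steps counted the allowance covered eight of ten or more. With no median added, this step's two barriers, 12.8 kcal/mol and 24.5 kcal/mol, are 11.7 kcal/mol apart; the sum with the median, 23.4 kcal/mol, is 1.1 kcal/mol off, within the allowance. This step does not belong to the 58 steps counted.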